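`O=c1o[cH:5][cH:9][cH:2][c:1]1C(F)(F)F.c1ccc([C:3]#[CH:6])nc1`

When the group on C3 of the alkyne changes, which quantity changes along with the barrier? I start from one member and read it as drawn. Here is the 2-pyridyl member: `O=c1o[cH:5][cH:9][cH:2][c:1]1C(F)(F)F.c1ccc([C:3]#[CH:6])nc1>>O=C1O[C@@H:5]2[CH:9]=[CH:2][C@@:1]1(C(F)(F)F)[C:3](c1ccccn1)=[CH:6]2`.

The ring partner is `O=c1o[cH:5][cH:9][cH:2][c:1]1C(F)(F)F`, and it is the same in all five members. Its ring has six atoms: the ring oxygen, the carbonyl carbon, C1, C2, C9 and C5. C1 carries the trifluoromethyl group and stands next to the carbonyl carbon. C5 stands next to the ring oxygen. The alkyne here is `[CH:6]#[C:3]c1ccccn1`. C6 is its terminal carbon and keeps its hydrogen. C3 carries the group that varies.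

Now the bonds. Two bonds form: C1-C3 and C5-C6. No bond breaks. C1-C2 drops to a single bond. C9-C5 drops to a single bond. C2-C9 rises to a double bond. The triple bond C3-C6 becomes a double bond. The two alkyne carbons end up as a bridge between C1 and C5, so the product is bicyclic.

What differs? Only the group on C3. In the product that group stands on the carbon bonded to C1, the carbon with the trifluoromethyl group. C6 is one bond away from C3, and C6 is the atom that bonds to C5.

I sort the members as drawn. Four of them join C3 to a ring carbon. The 2-pyridyl and 4-nitrophenyl members bring six-membered rings. The 2-furyl and oxazol-2-yl members bring five-membered rings. In the 2-pyridyl member a ring nitrogen stands next to the attached carbon. In the 2-furyl member a ring oxygen stands there. In the oxazol-2-yl member a ring oxygen and a ring nitrogen flank that carbon. In the 4-nitrophenyl member the nitro group sits opposite the point of attachment. The tert-butyl member stands apart: a saturated carbon with three methyl groups, and no ring at all.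

How high is the climb for each? One convention comes now. Unless something else is named, an energy here is an electronic energy at ωB97M-V/def2-TZVP on geometries from B3LYP-D3(BJ)/def2-SVP in the gas phase, and a barrier is counted from the separated molecules.

I begin with the 2-pyridyl and 2-furyl pair. The barrier in electronic energy above the separated molecules at ωB97M-V/def2-TZVP//B3LYP-D3(BJ)/def2-SVP in the gas phase for the 2-pyridyl member, 22.7 kcal/mol, and that for the 2-furyl member, 22.8 kcal/mol, are about the same. For the ring with the nitro group, the calculation gives a barrier for the 4-nitrophenyl member of 23.6 kcal/mol in electronic energy above the separated molecules at ωB97M-V/def2-TZVP//B3LYP-D3(BJ)/def2-SVP in the gas phase. Then I set the last two side by side. The barrier in electronic energy above the separated molecules at ωB97M-V/def2-TZVP//B3LYP-D3(BJ)/def2-SVP in the gas phase for the oxazol-2-yl member, 24.4 kcal/mol, is lower than that for the tert-butyl member, 26.0 kcal/mol. Across the group I note a range of 3.3 kcal/mol between the lowest and the highest value of the barrier in electronic energy above the separated molecules at ωB97M-V/def2-TZVP//B3LYP-D3(BJ)/def2-SVP in the gas phase in the series.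

Now one quantity at a time. I begin with the energy of the whole reaction. In rising order of the reaction energy in electronic energy between the separate, relaxed molecules of the two sides at ωB97M-V/def2-TZVP//B3LYP-D3(BJ)/def2-SVP in the gas phase: the oxazol-2-yl member, -39.2 kcal/mol; the 2-furyl member, -37.7 kcal/mol, and the 2-pyridyl member, -37.7 kcal/mol, about the same; the 4-nitrophenyl member, -36.2 kcal/mol; the tert-butyl member, -32.1 kcal/mol.

Does the reaction energy go along with the barrier here?

Among the five members, in four of the six pairs that differ in both, the lower barrier in electronic energy above the separated molecules at ωB97M-V/def2-TZVP//B3LYP-D3(BJ)/def2-SVP in the gas phase goes with the lower reaction energy between the separate, relaxed molecules of the two sides, in the other two with the higher: the two do not go one way together.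

I turn to the saddle point itself. One more convention belongs here. The charges are IAO charges and the bond orders are of Wiberg's kind, in the IAO basis, at B3LYP-D3(BJ)/def2-SVP. Where on the path does it lie? The transition state is early in all five members.

What charge does C1 carry there? In rising order of the charge on C1 at the transition state: the 2-furyl member, -0.17 e, and the tert-butyl member, -0.17 e, about the same; the 2-pyridyl member, -0.14 e, and the 4-nitrophenyl member, -0.14 e, and the oxazol-2-yl member, -0.14 e, about the same. And C6, the carbon heading for C5? For the three members with a heteroatom in the ring, the calculation has C6 with a charge of -0.20 e at the transition state of the 2-pyridyl member, C6 with a charge of -0.19 e at the transition state of the 2-furyl member and C6 with a charge of -0.17 e at the transition state of the oxazol-2-yl member. The remaining two have C6 with a charge of -0.23 e at the transition state of the tert-butyl member and C6 with a charge of -0.20 e at the transition state of the 4-nitrophenyl member.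

Which of the two new bonds has come further? I take the 2-pyridyl member. At the transition state of the 2-pyridyl member, C5-C6 is further along than C1-C3. In the optimised structure, C5-C6 at the transition state of the 2-pyridyl member, 1.86 Å, is shorter than C1-C3, 2.90 Å. Next I take the tert-butyl member. At the transition state of the tert-butyl member, C1-C3 is less advanced than C5-C6.

What does C5-C6 measure in the others? The calculation has C5-C6 measuring 1.90 Å at the transition state of the tert-butyl member and C5-C6 measuring 1.89 Å at the transition state of the 4-nitrophenyl member. The two five-membered rings bring C5-C6 measuring 1.88 Å at the transition state of the 2-furyl member and C5-C6 measuring 1.91 Å at the transition state of the oxazol-2-yl member.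

That leaves the bond at the carbon with the varied group. I line up C1-C3 for all five. In rising order of the length of C1-C3 at the transition state: the oxazol-2-yl member, 2.81 Å; the 4-nitrophenyl member, 2.85 Å, and the tert-butyl member, 2.86 Å, about the same; the 2-pyridyl member, 2.90 Å; the 2-furyl member, 3.16 Å.

Does the C1-C3 distance go along with the barrier here?

Among the five members, in four of the five pairs that differ in both, the lower barrier in electronic energy above the separated molecules at ωB97M-V/def2-TZVP//B3LYP-D3(BJ)/def2-SVP in the gas phase goes with the longer C1-C3 distance at the transition state, in the other one with the shorter; in one further pair the barrier differs though that distance does not.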